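Which bonds of the bicyclic reactant change, and between which labelled atoms, in the step `CC[C@@H]1[C@@H](C(=O)OC)[C@H:2]2[CH:7]=[N:9][C@@H:8]1[N:1]=[N:5]2>>CC[C@@H]1[C@@H](C(=O)OC)[CH:2]=[CH:7][N:9]=[CH:8]1.[N:5]#[N:1]`? C2 carries one hydrogen and is bonded to N5, to C7 and to the ring carbon bearing the methyl ester group. C8 carries one hydrogen and is bonded to N1, to N9 and to the ring carbon bearing the ethyl group. The step drawn here, read from left to right, is a retro-Diels-Alder loss of dinitrogen from the bicyclic adduct of an azine and an alkene. The reactant `CC[C@H]1[C@@H:8]2[N:9]=[CH:7][C@@H:2]([N:5]=[N:1]2)[C@@H]1C(=O)OC` has C2 and C8 as its bridgeheads, linked by three bridges of two atoms each: N5 and N1, C7 and N9, and the two substituted carbons, which are bonded to each other. On the product side stand two separate molecules. One is dinitrogen, `[N:5]#[N:1]`, made up of N5 and N1. The other, `CC[C@H]1[CH:8]=[N:9][CH:7]=[CH:2][C@@H]1C(=O)OC`, is a single six-membered ring of C2, C7, N9, C8 and the two substituted carbons. Two bonds break: C2-N5 and N1-C8. N5-N1 rises to a triple bond. C2-C7 rises to a double bond. C8-N9 rises to a double bond. N9-C7 drops to a single bond.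

One set of geometries, optimised at B3LYP-D3(BJ)/def2-SVP, serves both levels; a reaction energy is the difference between the separate, relaxed molecules of the two sides; electronic energies in the gas phase are used throughout. The reaction energy of this step is -35.0 kcal/mol at M06-2X/def2-TZVP, -32.6 kcal/mol at ωB97M-V/def2-TZVP; that is a shift of +2.4 kcal/mol. Within the class, over 538 counted steps, the median shift is +2.1 kcal/mol, with eight of ten between +1.8 kcal/mol and +2.5 kcal/mol; this step is among those counted and lies inside that span. For a further step in this class, the estimate of the reaction energy at ωB97M-V/def2-TZVP is the value at M06-2X/def2-TZVP plus 2.1 kcal/mol, allowing 0.4 kcal/mol, as far as that span reaches from the median; it is the shift's spread that the margin measures: how near either level comes to the true value is another matter. Worked on this step, -35.0 kcal/mol plus 2.1 kcal/mol makes -32.9 kcal/mol; at ωB97M-V/def2-TZVP the calculation gives -32.6 kcal/mol; the difference, 0.3 kcal/mol, is inside the margin.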